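`COB(OC)[C@@H]1C[C@@:4]2(C)[N:5]=[N:3][C@@H:6]1[N:2]=[N:9]2`

I start with the atoms that carry something. C4 bears a methyl group and is joined to a ring methylene. C6 bears a hydrogen, and its carbon neighbour in the ring holds a boron with two methoxy groups. C4 and C6 are the bridgeheads. One bridge is N5 and N3, one is N9 and N2, and the third is the methylene carbon with the boron-bearing carbon. Both nitrogen bridges are drawn with a double bond. C4 is joined to N5 and N9, and C6 is joined to N3 and N2.

Now I write the step down: `COB(OC)[C@@H]1C[C@@:4]2(C)[N:5]=[N:3][C@@H:6]1[N:2]=[N:9]2>>COB(OC)[C@@H]1C[C:4](C)=[N:5][N:3]=[CH:6]1.[N:2]#[N:9]`. As drawn, from left to right, this step is a retro-Diels-Alder loss of dinitrogen from the bicyclic adduct of an azine and an alkene.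

I compare the two sides. C4-N9 breaks. N2-C6 breaks. These are the two bonds I watch. N2 and N9 leave as dinitrogen. C4-N5 rises to a double bond. C6-N3 rises to a double bond. N3-N5 drops to a single bond. N9-N2 is drawn double on the left and triple on the right. The organic molecule on the right has a ring of six atoms. The methyl group and the boron keep their places in the drawing.

I fix my terms now. Read every energy as electronic energy at B3LYP-D3(BJ)/def2-SVP in the gas phase unless the sentence names something else, and every barrier as measured from the minimum at the reactant end of the path. By bond order is meant the Wiberg bond order in the IAO basis.

Two bonds break, and I want to place the saddle point. Where does the transition state lie? The transition state comes at 31% of the stretch of the path in which the bonds change.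

I go to that point and look at C4 and C6. 31% into the stretch of the path in which the bonds change, the electronic energy at B3LYP-D3(BJ)/def2-SVP in the gas phase stands at 10.2 kcal/mol above the minimum at the reactant end of the path; C4-N9 is 1.83 Å long (bond order 0.54), N2-C6 is 1.80 Å long (0.57).

I commit to the height of this step. The climb comes out as a barrier above the minimum at the reactant end of the path, in electronic energy at B3LYP-D3(BJ)/def2-SVP in the gas phase that comes to 10.2 kcal/mol; beside it stands a barrier above the minimum at the reactant end of the path, in electronic energy at ωB97M-V/def2-TZVP//B3LYP-D3(BJ)/def2-SVP in the gas phase that comes to 13.2 kcal/mol.

Next comes the order of events. Do C4-N9 and N2-C6 change together, or does one run ahead of the other? Along the path C4-N9 and N2-C6 change together.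

How do the two stand against each other at the transition state? At the transition state, C4-N9 and N2-C6 are about equally far along.

And how far have they moved by then? The two breaking bonds have made 43% of their change in bond order at the transition state, on average: by that measure (under 40% early, over 60% late) it is central; where it lies on the way, in per cent of the stretch, is another measure.

I note the shape of the path and move on. The path runs in one stage.

Once more I read C4-N9 and N2-C6, now with N2 and N9 on their way out. 99% into the stretch of the path in which the bonds change, the electronic energy at B3LYP-D3(BJ)/def2-SVP in the gas phase stands at 19.3 kcal/mol below the minimum at the reactant end of the path; C4-N9 is 2.44 Å long (bond order 0.05), N2-C6 is 2.47 Å long (0.05).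

From the point at 99% of that stretch the energy has 19.2 kcal/mol yet to fall to the minimum at the product end of the path.

The step comes out with a reaction energy between the minima at the two ends of the path, in electronic energy at B3LYP-D3(BJ)/def2-SVP in the gas phase that comes to -38.5 kcal/mol.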